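Start with what the drawing shows. The reactant `C1N[C:4]12C[O:7][CH2:8]2` is a spiro compound in which a three-membered ring holding a nitrogen and a four-membered ring holding an oxygen share one carbon, C4. That carbon bears no hydrogen. Next to it in the four-membered ring sits C8, a methylene carbon bonded to the ring oxygen O7 and carrying H8. With labels the step is `C1N[C:4]12C[O:7][CH2:8]2>>C1N[C@H:4]1C[O+:7]=[CH-:8]`. In the product `[CH-:8]=[O+:7]C[C@H:4]1CN1` the four-membered ring is gone and the three-membered ring is still there. C4-C8 breaks, C8-H8 breaks, and C4-H8 forms. C8 is left with O7 and a single hydrogen as its only neighbours, and it is drawn with a negative formal charge against a positive one on O7. The three reacting atoms C4, C8 and H8 make up a ring of three atoms at the transition state.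

What would one guess from that alone? The forecaster reasoned that a carbon-carbon bond is given up and a divalent carbon is created, and it thought that opening the small ring would pay back only part of the cost. A very costly climb was therefore expected. The forecaster argued that a step running so steeply up in energy should have its transition state close to the product side. On the course of events the forecaster pictured the reverse reaction, the divalent carbon inserting into a bond from carbon to hydrogen, and it reasoned that the hydrogen would cross there before the carbon-carbon bond closes. Run in the present direction, the carbon-carbon bond would then stretch at the outset and the hydrogen shift would come afterwards, as two stages through one transition state. Within the shift the forecaster expected the old bond of the hydrogen to C8 to loosen before the new one to C4 is made, since it thought that the hydrogen must bridge before it settles.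

Now along the calculated path. Two conventions are needed: energies are given in electronic energy at B3LYP-D3(BJ)/def2-SVP in the gas phase, unless something else is named, and a barrier is counted from the minimum at the reactant end of the path. Also, the bond orders are of Wiberg's kind, in the IAO basis and the charges are IAO charges.

The place to look on the reactant side is the triangle of C4, C8 and H8, and where the hydrogen stands between its two carbons: at 24% of the stretch of the path in which the bonds change the electronic energy at B3LYP-D3(BJ)/def2-SVP in the gas phase is 76.4 kcal/mol above the minimum at the reactant end of the path, with C4-H8 at 1.70 Å (bond order 0.11), C8-H8 at 1.13 Å (0.82), C4-C8 at 2.08 Å (0.73).

How high is the top? The calculation gives a barrier of 84.9 kcal/mol in electronic energy above the minimum at the reactant end of the path at B3LYP-D3(BJ)/def2-SVP in the gas phase. Beside it stands a barrier of 86.7 kcal/mol in electronic energy above the minimum at the reactant end of the path at ωB97M-V/def2-TZVP//B3LYP-D3(BJ)/def2-SVP in the gas phase. On the height, the blind forecast of 70.0 kcal/mol for the barrier in electronic energy above the minimum at the reactant end of the path at B3LYP-D3(BJ)/def2-SVP in the gas phase came out 14.9 kcal/mol too low.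

Where on the path does that top lie? The calculation says that the transition state comes at 40% of the stretch of the path in which the bonds change. On the position, the blind forecast that the transition state would be late does not hold: judged by how far the bond changes have come, the transition state is central.

Past the top the same three distances are worth reading again, with an eye on which carbon now holds H8: at 75% of the stretch of the path in which the bonds change the electronic energy at B3LYP-D3(BJ)/def2-SVP in the gas phase is 75.5 kcal/mol above the minimum at the reactant end of the path, with C4-H8 at 1.12 Å (bond order 0.81), C8-H8 at 1.68 Å (0.12), C4-C8 at 2.34 Å (0.13).

Do the three bonds change as separate events? For each one the calculation marks a midpoint: C4-C8 reaches half of its change at 39% of the stretch of the path in which the bonds change, C8-H8 reaches half of its change at 42% of that stretch, and C4-H8 reaches half of its change at 43% of that stretch. On the shape of the path, the blind forecast that the path would run in two stages does not hold: along the path the bonds change in one stage. On the sequence within the hydrogen shift, the forecast that C8-H8 would change before C4-H8 along the path stays open: the calculation does not settle it.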